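From `C=CC[N:5]=[N+:3]=[N-:9].FC(F)(F)[C:2]#[CH:4]>>C=CC[n:5]1[n:3][n:9][c:2](C(F)(F)F)[cH:4]1`, the bonds to be made are N5-C4 and N9-C2, and the bonds that stay but change their drawn order are N5-N3, N3-N9 and C4-C2. As drawn, from left to right, this step is a 1,3-dipolar cycloaddition of an azide to an alkyne.

The azide `C=CC[N:5]=[N+:3]=[N-:9]` holds a chain of three nitrogen atoms, drawn with a double bond between N5 and N3 and another between N3 and N9. N5, at the inner end of the chain, carries the allyl group: a methylene carbon links N5 to a carbon-carbon double bond, and that double bond is drawn unchanged on both sides of the reaction. N3, in the middle, bears a formal positive charge. N9, at the outer end, bears a formal negative charge and carries no substituent. The alkyne `[CH:4]#[C:2]C(F)(F)F` has its triple bond between C2 and C4. C4 carries one hydrogen, and C2 carries the trifluoromethyl group, whose carbon bears three fluorine atoms. The two ends of the alkyne thus carry different groups, as do the two ends of the azide chain, and the reaction as drawn pairs N5 with the hydrogen-bearing C4 and N9 with C2, the carbon that bears the trifluoromethyl group. In the product `C=CC[n:5]1[cH:4][c:2](C(F)(F)F)[n:9][n:3]1`, the new bonds N5-C4 and N9-C2 close a five-membered triazole ring, and the formal charges of the azide are gone from the drawing. N5 bears the allyl group in that ring, C4 its hydrogen and C2 the trifluoromethyl group.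

Barriers from the separated molecules, in electronic energy, in the gas phase, on geometries optimised at B3LYP-D3(BJ)/def2-SVP. The barrier of this step: 16.7 kcal/mol at B3LYP/def2-SVP; 10.5 kcal/mol at B3LYP-D3(BJ)/def2-SVP; the move, -6.2 kcal/mol. Among the 125 steps of its class computed alike the median move is -6.6 kcal/mol; between -8.0 kcal/mol and -5.2 kcal/mol lie eight of ten: this step lies inside that span. What to allow for on a next step of this class computed alike: 1.4 kcal/mol around the barrier at B3LYP/def2-SVP with the class's median added, as in eight of ten or more of these steps. For this step too the sum came within the allowance: 10.1 kcal/mol, 0.4 kcal/mol from its barrier at B3LYP-D3(BJ)/def2-SVP.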